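As drawn, the step reads `C[C:3](O)COc1c(OC)cc(cc1)-n1c(=O)c2n(cc(-c3ccc(Cl)cc3)c2)nc1.O=C([CH:8]=[CH2:6])OC>>c1c2c(n(-c3cc(c(cc3)OC[C@:3](C)(O)[CH2:6][CH:8]C(=O)OC)OC)cnn2cc1-c1ccc(cc1)Cl)=O`. C3 is drawn as a carbon radical and carries a hydroxyl group, a methyl group and a methylene group whose oxygen links it to the aryl ring. C6 is the terminal methylene carbon of the methyl acrylate, and its neighbour C8 bears the ester group. The bond C3-C6 forms, and C6-C8 drops to a single bond. As drawn, the step is an attack of a carbon radical on an alkene bearing an acceptor group.

The forecaster reasoned that the hydroxyl lone pair would raise the singly occupied orbital on C3 and make the radical strongly nucleophilic. The acrylate was expected to be a well-matched electrophilic partner with its largest coefficient at C6. Polar charge transfer should lower the barrier. The forecaster judged that exchanging a pi bond for a stronger sigma bond would make the step clearly exothermic, so the transition state should be early. The fully substituted C3 should add some cost on the other side. Tightening of soft modes should add to the free energy. The forecaster argued that the substitution at C3 should push the forming bond slightly longer.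

The acrylate carries C6-C8 measuring 1.32 Å at the path's start. The new bond and the former double bond appear as C3-C6 at 2.31 Å in the transition state and C6-C8 at 1.36 Å in the transition state. On the forming bond, the guess of 2.32 Å for C3-C6 is 0.01 Å longer than the calculated value. The product has C3-C6 measuring 1.54 Å at the product end of the path and C6-C8 at 1.48 Å at the path's end.

How high is the climb? The measure is gas-phase free energy (1 atm, 298 K, low modes treated after Grimme), from the partners' complex. The source of coordinates and energies is a neural network potential named OrbMol v2. The calculation puts the step at a barrier of 9.2 kcal/mol. The blind guess of 8.0 kcal/mol for the barrier lies 1.2 kcal/mol under the calculated value. The energy balance of the step appears as a reaction energy that comes to -16.2 kcal/mol between the path's two minima. Only one starting conformer and arrangement of the partners was followed. The potential imitates ωB97M-V in def2-TZVPD.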